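Seeing the structures, the forecaster thought at once of the chlorine-bearing carbon. The reaction as drawn is `CC(C)Nc1c[c:3]([Cl:4])nc(N2CCN(C)CC2)n1.c1ccc[n-:9]1>>c1(nc(NC(C)C)c[c:3](n1)-[n:9]1cccc1)N1CCN(C)CC1.[Cl-:4]`. The step is an attack by an anionic nucleophile at a halogen-bearing aromatic carbon. C3 carries Cl4 in a six-membered ring that holds two nitrogens, and the same ring bears an isopropylamino group and a piperazine ring. N9 is the negatively charged nitrogen of the five-membered pyrrolide. C3-N9 forms and C3-Cl4 breaks.

The forecaster reasoned that the isopropylamino group and the piperazine nitrogen would both donate strongly into the pyrimidine. It thought that only the two ring nitrogens would stabilize the negative charge in the ring. The forecaster reasoned that the pyrrolide would be a weak nucleophile because its charge would be spread over its ring. It argued that both factors would raise the barrier. The forecaster assumed that ion-dipole attraction would bind the reactants in the gas phase and would be partly given up at the saddle point. The forecaster judged that loss of chloride would be favorable and that the charge at the transition state would be well dispersed. It concluded with one figure for the barrier. For the geometry, it reasoned that a weak nucleophile would need close contact before chloride could be pushed out. It expected C3-N9 to be well formed but longer than a normal single bond. It expected C3-Cl4 to be stretched beyond its normal length.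

The neural network potential OrbMol v2 yielded geometries and energies. Barriers count from the partners' complex, in gas-phase electronic energy. The calculation shows a barrier of 13.7 kcal/mol. The blind forecast of 16.0 kcal/mol for the barrier turned out 2.3 kcal/mol too high. The step as a whole carries a -35.0 kcal/mol reaction energy between the path's two minima, where the products remain together as one complex. Just one starting conformer and arrangement of the partners was followed.

Next come the two bonds that change. Charges and Wiberg bond orders are those of GFN2-xTB. The new bond has a C3-N9 length of 1.41 Å at the end of the path. The saddle-point structure carries a bond order of 0.34 for C3-N9 in the transition structure and a C3-N9 distance of 2.05 Å at the saddle point. The forecast of 1.90 Å for C3-N9 was 0.15 Å too short. The bond to chlorine has a C3-Cl4 length of 1.75 Å at the path's start. In the optimised saddle point it shows a bond order of 0.90 for C3-Cl4 at the saddle point and a C3-Cl4 distance of 1.78 Å at the saddle. The guess of 2.10 Å for C3-Cl4 lay 0.32 Å too long. The potential approximates ωB97M-V in def2-TZVPD. A shift fitted to DFT on similar steps lowered the energy of the saddle point by three tenths of a kcal/mol.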